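On seeing `c1c([C@]23OC[C@](CO2)(CO3)CCC)ccc([C:7]#[CH:1])c1.c1(ccc(cc1)OC)[N:3]=[N+:5]=[N-:2]>>C(C[C@]12CO[C@@](OC1)(c1ccc(cc1)-[c:7]1[cH:1][n:3]([n:5][n:2]1)-c1ccc(OC)cc1)OC2)C`, the forecaster thought of bending: the main cost should lie in forcing the azide and the alkyne out of their linear shapes. Read left to right, the step is a cycloaddition of an azide to a terminal alkyne that gives the 1,4-triazole. The forecaster was given the drawings, the bonds that change, the method and the questions, and no number.

Read off the drawing, C1 is the terminal alkyne carbon and bears hydrogen, while C7 bears the benzene ring that links the alkyne to the cage. N3 is the azide nitrogen bonded to the anisyl ring, N2 is the terminal azide nitrogen, and N5 stands between them. Two bonds form, C1-N3 and C7-N2. The links C1-C7, N3-N5 and N5-N2 remain in the product as members of the new ring. The product carries a five-membered triazole ring between its two aryl groups.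

The forecaster reasoned that the two aromatic partners would stack in the reactant minimum and gain attraction there. It reasoned that much of that attraction would be lost at the transition state, which would add to the barrier. The forecaster judged the cage too remote from the reacting atoms to affect the barrier much. Both forming bonds were expected to be long, as in an early transition state. The forecaster expected C1-N3 to be the shorter of the two, with the unsubstituted carbon C1 able to approach closely. It reasoned that N3 should bond early because the highest occupied orbital of the azide would be concentrated there. C7-N2 was expected to be the longer bond because the aryl ring on C7 could stabilise developing charge or radical character at that centre.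

Energies and structures come from a neural network potential, OrbMol v2. The potential mimics ωB97M-V/def2-TZVPD. Energies and geometries both carry a correction from a small network taught on like steps at the potential's target DFT level. The measure is gas-phase electronic energy, from the partners' complex.

How high is the climb? The calculation arrives at a barrier of 24.7 kcal/mol, and the blind forecast of 23.0 kcal/mol for the barrier ended up 1.7 kcal/mol too low. The step as drawn carries a reaction energy that comes to -68.5 kcal/mol between the minima at either end. One arrangement and conformer of the partners was followed, and a lower one is not ruled out.

Next come the bonds themselves. GFN2-xTB gave both the charges and the Wiberg bond orders. The two new links at the transition state show C1-N3 with a bond order of 0.26 at the saddle point and C7-N2 with a bond order of 0.24. The bonds of the partners appear in the same structure as C1-C7 with a bond order of 2.54, N3-N5 with a bond order of 1.43 and N5-N2 with a bond order of 2.10. In the product the new bonds measure C1-N3 at 1.35 Å at the product end and C7-N2 at 1.36 Å at the path's end.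

Back at the transition state, the optimised structure shows a C1-N3 distance of 2.10 Å at the transition state, and the forecast of 2.06 Å for C1-N3 was 0.04 Å too short. The remaining forming bond comes out as C7-N2 at 2.20 Å at the saddle, and the guess of 2.24 Å for C7-N2 came out 0.04 Å too long.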